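Which groups sit on or next to the reacting atoms in `COC(=O)C[C:4]#[N+:3][S-:6].CS[C:9](C)=[CH2:5]>>COC(=O)C[C:4]1=[N:3][S:6][CH2:5][C@:9]1(C)SC`? On the left stands `COC(=O)C[C:4]#[N+:3][S-:6]`. C4 is triple-bonded to N3, N3 carries a formal positive charge, and S6, attached to N3, carries a formal negative charge. C4 bears a methylene group, and that methylene group bears a methyl ester, so the carbonyl carbon stands two bonds from C4.

What does the other molecule, `[CH2:5]=[C:9](C)SC`, bring? Its double bond joins C9 to C5. C9 bears a methyl group and a methylthio group, whose sulfur is attached directly to C9. C5 is a terminal methylene carbon with two hydrogens and no substituent.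

The step drawn here, read from left to right, is a 1,3-dipolar cycloaddition of a nitrile sulfide to an alkene.

Which atoms of the two molecules meet? The labels pair C4 with C9 and S6 with C5. The new bond C4-C9 forms between the nitrile carbon and the substituted alkene carbon. The new bond S6-C5 forms between the sulfur and the methylene end. Two bonds form, and none breaks.

What becomes of the multiple bonds already there? C4-N3 drops from a triple to a double bond, and C9-C5 drops to a single bond. The formal charges on N3 and S6 are gone as drawn.

What is new in the product, `COC(=O)C[C:4]1=[N:3][S:6][CH2:5][C@:9]1(C)SC`? It holds a five-membered ring of C4, N3, S6, C5 and C9. C9 is now a stereocentre, drawn with a defined configuration and bearing its methyl and methylthio groups beside C4 and C5. S6 now has two single bonds, to N3 and C5, and C4 keeps its ester side chain.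

On geometries from B3LYP-D3(BJ)/def2-SVP throughout: electronic energies in the gas phase, with barriers from the separated molecules. At B3LYP/def2-SVP this step's barrier is 17.4 kcal/mol, at B3LYP-D3(BJ)/def2-SVP 5.3 kcal/mol: a move by -12.1 kcal/mol. That move has a median of -9.6 kcal/mol in its class (453 steps computed alike) and runs from -11.5 kcal/mol to -7.5 kcal/mol in eight of ten: this step lies under the lower end of that span. For a next step of this class computed alike: add the class's median to the barrier at B3LYP/def2-SVP and allow for 2.1 kcal/mol: so near the sum came to the barrier at B3LYP-D3(BJ)/def2-SVP in eight of ten or more of these steps. For this step the sum did not come within the allowance: 7.8 kcal/mol, 2.5 kcal/mol from its barrier at B3LYP-D3(BJ)/def2-SVP.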